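This discussion concerns a single reaction step, and it opens at the reactant end of the path, with the two partners `C/[N+:4]([O-:8])=[N:5]/C(F)(F)F` and `CO[CH:2]=[CH2:6]`. In the nitrogen partner, N4 carries a methyl group and the formal positive charge. O8 is attached to N4 and carries the formal negative charge, and N4 is double-bonded to N5, which bears the trifluoromethyl group. The other partner has a carbon-carbon double bond, C2-C6. C2 carries a methoxy group, and C6 is a methylene end.

The product is `CO[C@H:2]1[N:5](C(F)(F)F)[N:4](C)[O:8][CH2:6]1`, a ring of five atoms running C2, N5, N4, O8, C6 and back to C2. The methoxy group stays on C2, the trifluoromethyl group on N5 and the methyl group on N4. The formal charges of the nitrogen partner are gone in the drawn product, where N4 and O8 are both neutral.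

Comparing the two ends of the reaction, two bonds must form: N5-C2, which joins the methoxy-bearing carbon to the nitrogen with the trifluoromethyl group, and O8-C6, which joins the oxygen to the methylene end. N5-N4 drops to a single bond, and C2-C6 drops to a single bond. N4-O8 is drawn single at both ends.

Three questions are open. How high is the barrier between the two ends? Where along the path does the transition state lie? And do the two new bonds change together or one after the other?

Two conventions apply from here on. Unless something else is named, an energy here is an electronic energy at B3LYP-D3(BJ)/def2-SVP in the gas phase, and a barrier is counted from the complex of the two partners. The bond orders are of Wiberg's kind, in the IAO basis and the charges are IAO charges.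

The pairs of atoms to watch are N5 with C2 and O8 with C6, and at 4% of the stretch of the path in which the bonds change the electronic energy at B3LYP-D3(BJ)/def2-SVP in the gas phase is 12.4 kcal/mol above the complex of the two partners, with N5-C2 at 2.68 Å (bond order 0.05), O8-C6 at 2.46 Å (0.06).

The next place to examine is the saddle point, the structure that bears on the first two questions. The transition state is exo, and its reacting atoms form a ring of five atoms. As for its position, the transition state lies at 47% of the stretch of the path in which the bonds change, and judged by how far the bond changes have come, the transition state is central. For its height, the calculation assigns the saddle point a 25.5 kcal/mol barrier in electronic energy above the complex of the two partners at B3LYP-D3(BJ)/def2-SVP in the gas phase. Beside that figure stands a 31.2 kcal/mol barrier in electronic energy above the complex of the two partners at ωB97M-V/def2-TZVP//B3LYP-D3(BJ)/def2-SVP in the gas phase.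

That leaves the third question, which concerns the two new bonds taken one at a time. N5-C2 is half changed at 58% of the stretch of the path in which the bonds change, and O8-C6 is half changed at 48% of that stretch. For the path as a whole, along the path the bonds change in one stage.

The remaining view is of the product end of the path, with the five-membered ring of the drawn product in mind. The same two pairs of atoms are the ones to read there, and at 98% of the stretch of the path in which the bonds change the electronic energy at B3LYP-D3(BJ)/def2-SVP in the gas phase is 4.5 kcal/mol below the complex of the two partners, with N5-C2 at 1.67 Å (bond order 0.81), O8-C6 at 1.43 Å (0.96).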